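Two bonds have to be made in `COC(=O)C[C:8]#[N+:6][S-:4].CC/[CH:3]=[N:9]/C>>CC[C@@H:3]1[C:8](CC(=O)OC)=[N:6][S:4][N:9]1C`: C8-C3 and S4-N9. The drawing shows neither partner losing a bond outright. C3-N9, double on the left, drops to a single bond, and C8-N6, triple on the left, is drawn double on the right. In the first partner, the chain of C8, N6 and S4 carries a formal positive charge on N6 and a formal negative charge on S4, and C8 bears the methylene group that leads to the ester. In the second partner, C3 bears the ethyl group and N9 the methyl group. Joining the ends of the chain to the two imine atoms closes a five-membered ring of C3, C8, N6, S4 and N9 in the product.

As drawn, from left to right, this step is a 1,3-dipolar cycloaddition of a nitrile sulfide to an imine. This way round is one of two ways in which these two partners could add; calculation alone does not settle which way such partners take in an experiment.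

The saddle point and the minima on both sides were optimised at B3LYP-D3(BJ)/def2-SVP, in the gas phase, and every other level discussed here is a single point on those geometries. This case leaves three matters open. What does each change of level do to the barrier? How high is the barrier at each level? What is the reaction energy at each level? Unless something else is named, barriers are counted from the separated molecules and given in electronic energy, in the gas phase, at B3LYP-D3(BJ)/def2-SVP.

The shifts come now, one level at a time. For the first of the single-point levels, in electronic energy in the gas phase, the change from B3LYP-D3(BJ)/def2-SVP to PBE0-D3(BJ)/def2-TZVP//B3LYP-D3(BJ)/def2-SVP raises the barrier, counted from the separated molecules, by 2.3 kcal/mol. For the second, in electronic energy in the gas phase, the change from B3LYP-D3(BJ)/def2-SVP to ωB97X-D/6-311+G(d,p)//B3LYP-D3(BJ)/def2-SVP raises the barrier, counted from the separated molecules, by 6.5 kcal/mol.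

The barriers themselves stand in the same order of levels, beginning from the level of the optimisation. In the calculation, one set of structures, the saddle point and the minima on both sides as optimised at B3LYP-D3(BJ)/def2-SVP, gives a barrier in electronic energy above the separated molecules in the gas phase of 10.5 kcal/mol at B3LYP-D3(BJ)/def2-SVP, 12.8 kcal/mol at PBE0-D3(BJ)/def2-TZVP and 17.0 kcal/mol at ωB97X-D/6-311+G(d,p).

The two ends of the step remain to be compared. The level of the optimisation gives a reaction energy of -31.6 kcal/mol between the separate, relaxed molecules of the two sides, in electronic energy at B3LYP-D3(BJ)/def2-SVP in the gas phase. Next in the order comes a reaction energy of -39.1 kcal/mol between the separate, relaxed molecules of the two sides, in electronic energy at PBE0-D3(BJ)/def2-TZVP//B3LYP-D3(BJ)/def2-SVP in the gas phase. The remaining single point gives a reaction energy of -35.1 kcal/mol between the separate, relaxed molecules of the two sides, in electronic energy at ωB97X-D/6-311+G(d,p)//B3LYP-D3(BJ)/def2-SVP in the gas phase.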